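`COC(=O)C[NH2+:3][BH3-:7].CC(C)[CH:8]=[O:6]`

Two bonds form, H3-O6 and H7-C8, and two break, H3-N3 and B7-H7: H3 leaves N3 for O6, and H7 leaves B7 for C8. In the same step C8-O6 drops to a single bond. The whole thing as drawn: `COC(=O)C[NH2+:3][BH3-:7].CC(C)[CH:8]=[O:6]>>COC(=O)C[NH:3][BH2:7].CC(C)[CH2:8][OH:6]`.

The molecule that gives up both hydrogens is `[BH3-][NH2+]CC(=O)OC`, the borane adduct of methyl glycinate, labelled `COC(=O)C[NH2+:3][BH3-:7]`. B7 carries three hydrogens, H7 among them, and a formal negative charge. N3 carries two hydrogens, H3 among them, and a formal positive charge, and it is bonded to B7. The fourth substituent on N3 is a methylene group, and that methylene is bonded to the carbonyl carbon of a methyl ester group. One carbon separates N3 from the ester carbonyl.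

The molecule that takes up the hydrogens is `CC(C)C=O`, isobutyraldehyde, labelled `CC(C)[CH:8]=[O:6]`. C8 is its aldehyde carbon: it has a double bond to O6, one hydrogen of its own and an isopropyl group.

One product is `BNCC(=O)OC`, labelled `COC(=O)C[NH:3][BH2:7]`. Here B7 has two hydrogens left, N3 has one, and neither atom bears a formal charge any more. The methylene group stays on N3, and the methyl ester group stays on that methylene, with its carbonyl as drawn in the reactant. The other product is `CC(C)CO`, isobutanol, labelled `CC(C)[CH2:8][OH:6]`. C8 now carries the former H7 next to its own hydrogen and keeps the isopropyl group, and O6 carries the former H3 as a hydroxyl group. The ester group and the isopropyl group hold none of the atoms whose bonds change.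

43 reactions that we have computed ourselves make up a card of this reaction's class: each, as drawn, a transfer of two hydrogens from an amine borane to a carbonyl group, each with a path that joins its two ends; all of them pair ammonia borane or an amine borane with an aliphatic aldehyde. Energies are electronic energies at ωB97M-V/def2-TZVP//B3LYP-D3(BJ)/def2-SVP in the gas phase; a barrier counts from the separated molecules. From 0.8 kcal/mol to 5.4 kcal/mol run the middle eight tenths of the card's barriers; the median of all is 2.9 kcal/mol. As an estimate for a member left out, the median of the others has a mean absolute error of 1.8 kcal/mol; for 65% of the members it lies within two kcal/mol. This reaction's own estimate, made without it, is 2.9 kcal/mol. Calculated, the barrier is 5.0 kcal/mol. Among the card's barriers this one lies inside the span that holds eight of ten. The estimate missed by 2.1 kcal/mol, too low; that is about as large as the card's mean error of 1.8 kcal/mol. At the saddle point, H3-O6 measures 1.33 Å to 1.41 Å in eight of ten of the card's reactions, 1.38 Å by the card's estimate and 1.34 Å in the calculation; H7-C8 measures 1.36 Å to 1.42 Å in eight of ten of the card's reactions, 1.40 Å by the card's estimate and 1.39 Å in the calculation; H3-N3 measures 1.13 Å to 1.16 Å in eight of ten of the card's reactions, 1.14 Å by the card's estimate and 1.16 Å in the calculation; B7-H7 measures 1.35 Å to 1.38 Å in eight of ten of the card's reactions, 1.37 Å by the card's estimate and 1.38 Å in the calculation. As judged by how far its bonds have changed, the saddle point is early.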